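At the reactant end of the path, before any bond has started to change, the molecule is the allylic azide `[N-]=[N+]=NC/C=C/c1ccccc1F`. With labels on its reacting atoms, the step runs `Fc1ccccc1/[CH:7]=[CH:5]/[CH2:1][N:9]=[N+:6]=[N-:3]>>Fc1ccccc1[C@H:7]([N:3]=[N+:6]=[N-:9])[CH:5]=[CH2:1]`. The step drawn here, read from left to right, is a [3,3]-sigmatropic shift of an allylic azide (Winstein rearrangement).

Take the three carbons of the allyl unit in the reactant. C1 is a methylene carbon; it carries the azide group through N9 and is joined by a single bond to C5. C5 bears one hydrogen and is joined by a double bond to C7. C7 bears one hydrogen and the aryl group, a benzene ring with a fluorine on the ring carbon next to the point of attachment. The double bond C5-C7 is drawn trans, and it stands directly on that aryl ring.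

The azide is a chain of three nitrogens. N9 is bonded to C1, N6 is the central atom with a formal positive charge, and N3 is the free terminus with a formal negative charge. N3 is the atom that reaches C7 in this step.

One bond forms and one breaks. The new bond is N3-C7, and the bond that breaks is N9-C1. Along the carbon chain, C1-C5 rises to a double bond and C5-C7 drops to a single bond. N3-N6 and N6-N9 are drawn as double bonds on both sides of the arrow. The formal charge at the terminus does change its place: in the product N3 is bonded to C7 and carries no formal charge, and N9 is the free terminus with the formal negative charge.

The product is `[CH2:1]=[CH:5][C@@H:7]([N:3]=[N+:6]=[N-:9])c1ccccc1F`. C7 now carries four different groups: hydrogen, the aryl group, the azide through N3, and C5. It is a stereocentre, drawn with one configuration. C5 still bears one hydrogen, and C1 has become the terminal methylene carbon of a vinyl group. The azide has moved from C1, which carries only hydrogens besides it, to C7, the carbon that bears the aryl ring. The two ends of the path are isomers, each an allylic azide carrying the same aryl ring.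

Counted from the minimum at the reactant end of the path, the energies are electronic, at B3LYP-D3(BJ)/def2-SVP in the gas phase; how far a bond has come is measured by the share made of its change in Wiberg bond order from end to end of the path. The barrier comes to 25.3 kcal/mol, the reaction energy to +4.3 kcal/mol. At the saddle point N3-C7 measures 2.14 Å (bond order 0.34) and N9-C1 measures 2.25 Å (bond order 0.27). At the saddle point the two forming and breaking bonds have come 54% of their way on the mean; its class, 47 steps computed alike, has a median of 53%, with eight of ten from 50% to 54%: this step lies at the upper edge of that span, within a point of its end. These steps split at their median reaction energy, +3.7 kcal/mol: the less uphill half has its saddle points at a median of 50%, the other half at 54%: in this class the bonds have come less far at the saddle points of the less uphill steps; this step is of the more uphill half. Its class beside two others computed alike, in the order of their median reaction energies; each gives that median and the median of how far the bonds have come at the saddle points: a loss of carbon dioxide from a dioxazolone to an isocyanate (the Lossen type), 239 steps: -46.1 kcal/mol, 45%; a 1,3-dipolar cycloaddition of a nitrone to an imine, 62 steps: -12.4 kcal/mol, 44%; this step's class, 47 steps: +3.7 kcal/mol, 53%. Over the steps of this step's class the bond in N3-C7's place is the further along at the saddle point in 0 of every 100, the one in N9-C1's place in 94; in 6 the two are level or no call can be made; in this step N9-C1 is the further along. In this step's class the bonds have come within 3 points of the class's median in eight of ten or more of the steps: so much to allow for on a next step of the class; less far the less uphill that next step is.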